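Question: for the step `COc1cccc([C:7](=[O:6])[SiH3:4])c1>>COc1cccc([C:7][O:6][SiH3:4])c1`, which bonds change between the labelled atoms, and what barrier belongs to it?

Answer: the reacting atoms are C7, O6 and Si4, and the drawn reactant shows what sits on each. C7 is a carbonyl carbon with three neighbours: O6, held by a double bond; Si4, held by a single bond; and a carbon of a benzene ring. C7 bears no hydrogen. O6 has C7 as its sole neighbour. Si4 carries three hydrogens beside C7, which gives it four neighbours. The six-membered benzene ring has a methoxy group as its second substituent, and the ring carbon bearing that group stands meta to the ring carbon bearing C7, with one ring carbon between them. Both molecules are drawn as neutral.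

As drawn, from left to right, this step is a 1,2-shift of silicon from carbon to oxygen in an acylsilane.

All the changes lie among the three reacting atoms, in the same step. Si4-O6 forms, a new bond between silicon and oxygen. Si4-C7 breaks. C7-O6 drops to a single bond. In the drawn product, O6 now bears C7 and Si4, and Si4 bears O6 and its three hydrogens, which again makes four neighbours. C7 now bears O6 and the ring carbon alone, with two neighbours and no hydrogen: a carbene carbon as drawn. The methoxy group, the benzene ring, the three silicon-hydrogen bonds and the bond from C7 to the ring are drawn alike on both sides.

On geometries from B3LYP-D3(BJ)/def2-SVP throughout: electronic energies in the gas phase, with barriers from the reactant at its lowest located minimum. 34.8 kcal/mol at B3LYP/def2-SVP, 36.3 kcal/mol at B3LYP-D3(BJ)/def2-SVP: this step's barrier moves by +1.5 kcal/mol between the two. For that change the class's median is +1.3 kcal/mol over 81 steps computed alike; eight of ten lie between +0.6 kcal/mol and +2.1 kcal/mol; this step lies inside that span. The barrier at B3LYP/def2-SVP with the class's median added came within 0.8 kcal/mol of the barrier at B3LYP-D3(BJ)/def2-SVP in eight of ten or more of these steps: allow for as much on a next step of the class. For this step the sum is 36.1 kcal/mol and the barrier at B3LYP-D3(BJ)/def2-SVP 36.3 kcal/mol: 0.2 kcal/mol apart, within the allowance; without the median added the miss is 1.5 kcal/mol; this step is itself among the 81 steps counted.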